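`C[C:6](/C(N)=C\O)=[O:3].[CH4:2]`

The bonds to sort out, by label, are C6-C2, O3-H2, C2-H2 and C6-O3, all of them in `C[C:6](/C(N)=C\O)=[O:3].[CH4:2]>>C[C:6](/C(N)=C\O)([OH:3])[CH3:2]`. By its class are meant the steps of two public data sets, computed anew, that share its pattern of bonds formed, broken and changed in order between the same elements.

Left-hand side, then. `C[C:6](=[O:3])/C(N)=C\O` is a methyl ketone with C6 as its carbonyl carbon and O3 as its carbonyl oxygen. As drawn, C6 carries three things: O3 by a double bond, a methyl group and an alkene carbon. That alkene carbon bears an amino group, and the other carbon of the double bond bears a hydroxyl group and one hydrogen. The second molecule, `[CH4:2]`, is methane: C2 with four hydrogens, one of them named H2.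

Now the changes, bond by bond. C6-C2 forms, joining the methane carbon to the carbonyl carbon. O3-H2 forms on the carbonyl oxygen. C2-H2 breaks. C6-O3 drops to a single bond. Note for later: at the saddle point the reacting atoms form a ring of four atoms, running C6, C2, H2, O3. The amino group, the hydroxyl group, the alkene double bond and the methyl group already on C6 have no bond on the list of changes.

Right-hand side: `C[C:6]([CH3:2])([OH:3])/C(N)=C\O` is a tertiary alcohol. What is new in it is the methyl group C2 on C6, which now bears two methyl groups, the alkene carbon and O3, and the hydroxyl group O3-H2.

Counted from the separated molecules: electronic energies, gas phase, geometries from B3LYP-D3(BJ)/def2-SVP throughout. At B3LYP/def2-SVP this step's barrier is 93.8 kcal/mol, at B3LYP-D3(BJ)/def2-SVP 89.3 kcal/mol: a move by -4.5 kcal/mol. Its class, 89 steps computed alike, has a median of -4.8 kcal/mol for that change, with eight of ten from -6.6 kcal/mol to -3.8 kcal/mol: this step lies inside that span. For a next step of this class computed alike: add the class's median to the barrier at B3LYP/def2-SVP and allow for 1.8 kcal/mol: in eight of ten or more of these steps the sum lay that near the barrier at B3LYP-D3(BJ)/def2-SVP. This step's own sum, 89.0 kcal/mol, misses its barrier at B3LYP-D3(BJ)/def2-SVP by 0.3 kcal/mol: within the allowance; without the median added the miss is 4.5 kcal/mol; this step is itself among the 89 steps counted.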